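In `CC[C@@]1(C=O)C[C@@H:4]2[C:7](=O)[O:8][C@H:9]1[CH:5]=[CH:1]2`, C9 is bonded to a ring carbon that carries an ethyl group and a formyl group, and C4 is bonded to a ring methylene. The products as drawn are `O=[C:7]=[O:8]` and `CC[C@@]1(C=O)C[CH:4]=[CH:1][CH:5]=[CH:9]1`. As drawn, from left to right, this step is a retro-Diels-Alder loss of carbon dioxide from the bicyclic adduct of a 2-pyrone and an alkene.

The reactant has three two-atom bridges between the bridgehead carbons C4 and C9, each of which bears one hydrogen. One bridge is the ester unit of C7 and O8, with a carbonyl oxygen on C7. Another is the double bond between C5 and C1. The third is the methylene and the carbon with the ethyl and formyl groups. Two bonds break: C4-C7 and C9-O8. The ester bridge comes away as carbon dioxide, in which O8-C7 rises to a double bond. In the ring that stays, C4-C1 rises to a double bond, C5-C9 rises to a double bond, and C1-C5 drops to a single bond. That product ring has six members: C4, C1, C5, C9 and the two carbons of the third bridge.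

No structure was relaxed in a solvent model: each such model acts on the gas-phase geometries as they are; all barriers rest on electronic energies from B3LYP-D3(BJ)/def2-SVP; barriers are heights above the reactant at its lowest located minimum. From a conductor-like polarizable continuum model of acetonitrile to the SMD (solvation model based on density) continuum model of acetonitrile this step's barrier goes from 29.3 kcal/mol to 29.6 kcal/mol; that makes a shift of +0.3 kcal/mol. Looking at all 400 counted steps of this class, the median shift of the barrier is +0.3 kcal/mol; eight of ten lie between +0.1 kcal/mol and +0.4 kcal/mol; this step is one of the counted; it lies within that span. With a further step of the class in view, the estimate of the barrier in the SMD model of acetonitrile is the value in the conductor-like model of acetonitrile plus 0.3 kcal/mol, in most cases within 0.2 kcal/mol, the farthest that the span runs from its median; such a margin leaves each model's own error aside; with 0.2 kcal/mol of margin on 0.3 kcal/mol, eight cases of ten share the sign of the shift, while its size runs from +0.1 kcal/mol to +0.4 kcal/mol. Put to this step, the rule gives 29.3 kcal/mol plus 0.3 kcal/mol, or 29.6 kcal/mol: to the tenth the barrier computed in the SMD model of acetonitrile; had nothing been added, 0.3 kcal/mol would lie between the two.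

How often such an estimate holds was counted on some computed cases of the class; for further cases it may hold less often.

On the same geometries the more reliable ωB97M-V/def2-TZVP puts this step's gas-phase barrier 7.0 kcal/mol higher than B3LYP-D3(BJ)/def2-SVP does.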